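The bonds to break in `CO[C:6]1=[C:1](C(C)(C)C)[CH2:7][O:4][C:5](=O)[CH2:9]1>>CO[C:6]([C:1](C(C)(C)C)=[CH2:7])=[CH2:9].O=[C:5]=[O:4]` are C9-C5 and C7-O4, and no bond forms between atoms that were apart. The reactant is a cyclic ester with one ring of six atoms. Round that ring from the carbonyl carbon C5 run the ring oxygen O4, the methylene C7, then C1 and C6, which share the ring's carbon-carbon double bond, and the methylene C9. C1 carries a tert-butyl group and sits next to C7. C6 carries a methoxy group and sits next to C9. The ring opens at both places, and four of its carbons come away as one chain. C6-C1 drops to a single bond. C9-C6 rises to a double bond, and C1-C7 rises to a double bond. On the other fragment, O4-C5 rises to a double bond, and C5, now bearing only its two oxygens, leaves as carbon dioxide. C7 and C9 are now the methylene ends of an open-chain diene.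

36 reactions that we have computed ourselves make up a card (the numbers of one class's reactions, counted together) of this reaction's class: each is, as drawn, a retro-hetero-Diels-Alder loss of carbon dioxide from a 3,6-dihydro-2-pyranone to a diene; they all start from a 3,6-dihydro-2-pyranone with groups at positions 4 and 5. Measured from the minimum at the reactant end of the path, every barrier here is an electronic energy at ωB97M-V/def2-TZVP//B3LYP-D3(BJ)/def2-SVP in the gas phase. The card's barriers have a median of 44.0 kcal/mol; eight of ten lie between 35.6 kcal/mol and 48.6 kcal/mol. As an estimate for a member left out, the median of the others has a mean absolute error of 3.0 kcal/mol; for 58% of the members it lies within two kcal/mol. For this reaction the estimate, the median of the other members, is 44.0 kcal/mol. For this reaction the calculation gives a barrier of 32.4 kcal/mol. That lies under the lower end of the span of the card's middle eight tenths. By 11.6 kcal/mol the estimate is too high: a miss larger than the card's mean error, 3.0 kcal/mol. At the saddle point, C9-C5 measures 1.69 Å to 1.80 Å in eight of ten of the card's reactions, 1.72 Å by the card's estimate and 1.67 Å in the calculation; C7-O4 measures 2.17 Å to 2.26 Å in eight of ten of the card's reactions, 2.21 Å by the card's estimate and 2.21 Å in the calculation.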